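The bonds to be made, between the labelled atoms of `[CH:3]#[N+:8][O-:4].C/[CH:9]=[N:1]/C>>C[C@@H:9]1[O:4][N:8]=[CH:3][N:1]1C`, are C3-N1 and O4-C9. The step drawn here, read from left to right, is a 1,3-dipolar cycloaddition of a nitrile oxide to an imine.

The nitrile oxide `[CH:3]#[N+:8][O-:4]` is a chain of three heavy atoms: C3, N8 and O4. C3 carries one hydrogen and is joined to N8 by a triple bond. N8 bears the formal positive charge and O4 the formal negative charge, and a single bond is drawn between these two atoms. The chain has no substituent other than the hydrogen on C3. The imine `C/[CH:9]=[N:1]/C` has a double bond between C9 and N1 and bears no formal charge. C9 carries a methyl group and one hydrogen, and N1 carries a methyl group.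

The atoms that react are the two ends of the nitrile oxide chain, C3 and O4, and the two atoms of the imine double bond, C9 and N1. As drawn, C3 pairs with N1 and O4 pairs with C9. Two bonds form, C3-N1 and O4-C9, and no bond breaks. C3-N8 drops to a double bond, and N1-C9 drops to a single bond. The bond N8-O4 is drawn single on both sides of the arrow.

The product `C[C@@H:9]1[O:4][N:8]=[CH:3][N:1]1C` contains a new five-membered ring, closed by the two new bonds, and is drawn with no formal charges. C3 now bears its hydrogen, N8 and N1; N1 bears C3, C9 and its methyl group; C9 bears O4, N1, its methyl group and its hydrogen, and is drawn as a stereocentre.

In this class two molecules meet at the saddle point; level, geometries and harmonic frequencies: B3LYP-D3(BJ)/def2-SVP; ideal gases, 298.15 K, 1 atm each; barriers count from the separated molecules. The Gibbs free energy of activation is the electronic barrier plus the changes in zero-point energy and thermal enthalpy, plus the entropy term, which is minus the temperature times the change in entropy. 9.1 kcal/mol in electronic energy, 20.2 kcal/mol in free energy: a correction of +11.1 kcal/mol. By itself the entropy term is +10.5 kcal/mol: two molecules that moved freely are one unit at the saddle point, and that motion is now vibration. 57 reactions counted for the class: a median correction of +13.4 kcal/mol, four in five between +11.7 kcal/mol and +14.5 kcal/mol; here it lies under that range. Adding 13.4 kcal/mol to the electronic barrier of each of these reactions gave the one in free energy to within 1.7 kcal/mol in at least four cases in five: the margin to keep. 9.1 kcal/mol plus 13.4 kcal/mol makes 22.5 kcal/mol; computed: 20.2 kcal/mol; the gap, 2.3 kcal/mol, lies outside the margin.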